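Let us start with what is drawn on the board. The first molecule is `Br[C:3](=[CH2:9])[CH:8]=[O:5]`: C3 carries the bromine, it is doubly bonded to the methylene C9, and it is singly bonded to C8, the aldehyde carbon whose oxygen is O5. The second molecule is `CCO[CH:6]=[CH2:2]`: C6 carries the ethoxy group, and C2 is the methylene end of its double bond. The product is `CCO[C@@H:6]1[O:5][CH:8]=[C:3](Br)[CH2:9][CH2:2]1`, a ring of six atoms as drawn, with the ethoxy group still on C6 and the bromine still on C3.

Two new bonds are needed. C9-C2 forms between the two methylene ends. O5-C6 forms between the aldehyde oxygen and the carbon that bears the ethoxy group. Within the four-atom chain, C9-C3 drops to a single bond, C3-C8 rises to a double bond, and C8-O5 drops to a single bond. In the vinyl ether, C2-C6 drops to a single bond. At the transition state the reacting atoms form a ring of six atoms, and the arrangement is exo.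

What would one say from the structures alone? The forecaster reasoned that bromine and carbonyl oxygen make the four-atom partner electron-poor, while it thought the ethoxy group makes the vinyl ether electron-rich. It reasoned that C2 would be the nucleophilic end and C9 the electrophilic end, so the carbon-carbon bond should go before the carbon-oxygen bond. The forecaster argued that the ethoxy oxygen would steady positive charge building on C6. It expected a path through one saddle point in two stages, carbon-carbon bond formation and then ring closure at oxygen. The forecaster thought that the step would be strongly exothermic and the partners well paired, so the saddle point should come early. The barrier was expected to be moderate.

Now we walk the path, and we need our conventions: what follows is electronic energy at B3LYP-D3(BJ)/def2-SVP in the gas phase wherever nothing else is named, with each barrier counted from the complex of the two partners; the bond orders are of Wiberg's kind, in the IAO basis.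

We stop on the way up and look at the two gaps that have to close. 26% into the stretch of the path in which the bonds change, the electronic energy at B3LYP-D3(BJ)/def2-SVP in the gas phase stands at 11.6 kcal/mol above the complex of the two partners; C9-C2 is 2.16 Å long (bond order 0.32), O5-C6 is 2.55 Å long (0.09). Where is the top? In the calculation, the transition state lies at 34% of the stretch of the path in which the bonds change. Regarding that position, the blind forecast that the transition state would be early holds: judged by how far the bond changes have come, the transition state is early.

How high is it? The path's own summit corresponds to a barrier of 12.8 kcal/mol in electronic energy above the complex of the two partners at B3LYP-D3(BJ)/def2-SVP in the gas phase. A single-point energy on the same geometries gives a barrier of 18.1 kcal/mol in electronic energy above the complex of the two partners at ωB97M-V/def2-TZVP//B3LYP-D3(BJ)/def2-SVP in the gas phase. On the height, the blind forecast of 17.0 kcal/mol for the barrier in electronic energy above the complex of the two partners at B3LYP-D3(BJ)/def2-SVP in the gas phase was 4.2 kcal/mol too high.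

Past the top, the thing to watch is the gap at oxygen. 76% into the stretch of the path in which the bonds change, the electronic energy at B3LYP-D3(BJ)/def2-SVP in the gas phase stands at 3.4 kcal/mol below the complex of the two partners; C9-C2 is 1.56 Å long (bond order 0.95), O5-C6 is 1.94 Å long (0.54).

As to the sequence, the blind forecast that C9-C2 would change before O5-C6 along the path holds: along the path C9-C2 changes before O5-C6. The forecast that the path would run in two stages does not hold: the path has a single stage.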